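`Cc1cccc(C)c1C(=O)N1CC[C:6](C)([N:2]2[CH2:7][CH2:5][CH:1]([C@H:4](C)c3ccc(Br)cc3)[CH2:3][CH2:8]2)CC1`

Start at the far end of the drawing, on the benzene ring whose pair of methyl groups flank the carbonyl. That carbonyl sits on the nitrogen of a first piperidine, and across that ring lies C6, a carbon holding a methyl group and N2. N2 opens the second piperidine, whose atoms run N2-C8-C3-C1-C5-C7 and back to N2. C1 faces N2 across this ring and holds C4, a carbon carrying a methyl group and a bromophenyl ring. The moving part is this second ring, and everything else rides along on it. The motion is a piperidine ring passing out of its chair. C4 on C1 is equatorial and C6 on N2 is equatorial in the starting chair. From the chair the ring moves to a twist-boat. Both geometries and energies come from OrbMol v2, which is a neural network potential.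

The forecaster began from the ordinary cost of taking a saturated amine ring out of its chair, where the transition state forces several ring torsions toward eclipsing. It reasoned that nitrogen in the ring trimmed that cost a little, as N2 carries a substituent fewer than a ring carbon and its torsions are softer. It then looked at C6, a fully substituted carbon pressed against C7 and C8 even in the equatorial position, and judged that N2 was probably somewhat flattened and the chair already strained. Twisting around N2, it argued, would let this group rotate away from those neighbours, trimming both the barrier and the end point a little. The benzylic group on C1 it took to stay pseudo-equatorial, adding only a small penalty from new gauche contacts with C3 and C5. The dimethylbenzoyl amide and the bromophenyl ring it treated as spectators, worth only a minor shift through dispersion contacts in the gas phase. Overall it settled on a barrier slightly under the parent ring's and a twist-boat sitting about as far above the chair as in that parent.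

Now to the calculated path, which runs from the chair through the transition state to the twist-boat. The potential imitates ωB97M-V with def2-TZVPD. The total pucker of the ring goes from 0.59 Å in the chair to 0.60 Å at the saddle point and to 0.77 Å in the twist-boat. The total of the bond angles around N2 goes from about 340° in the chair to 350° at the saddle point and to about 345° in the twist-boat. The measure is gas-phase electronic energy, from the starting minimum. The ring crosses a 10.8 kcal/mol barrier on its way out of the chair. The path was traced from a single initial conformer. For the barrier the forecast came to 9.8 kcal/mol, 1.0 kcal/mol too low. The end lies 5.3 kcal/mol above the start. On the end minus the start the forecaster gave 4.8 kcal/mol, which is 0.5 kcal/mol too low. The twist-boat holds the ring behind a return barrier of 5.5 kcal/mol. Other ways out of this chair, and the other chair, were not computed.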